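`COC(=O)CC[C@H:1]([CH2:8]C)[O:9][C:7](SC)=[S:5]`

The bonds of this step change in a ring of six atoms, S5, H8, C8, C1, O9 and C7, all but the hydrogen labelled in the reaction as drawn: `COC(=O)CC[C@H:1]([CH2:8]C)[O:9][C:7](SC)=[S:5]>>COC(=O)CC/[CH:1]=[CH:8]/C.CS[C:7](=[O:9])[SH:5]`.

As drawn, from left to right, this step is a Chugaev elimination.

What is the molecule on the left? It is `C[CH2:8][C@@H:1](CCC(=O)OC)[O:9][C:7](=[S:5])SC`, the methyl ester of a six-carbon chain. C1 is a stereocentre, and the chain leading to the ester group stands on it. O9 links C1 to C7, a thiocarbonyl carbon that bears S5 as its double-bonded sulfur and also carries a methylthio group. C8 is a methylene carbon next to C1; it ends the chain with a methyl group, and H8 is one of its two hydrogens.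

What stands on the right? There are two molecules. The first, `C/[CH:8]=[CH:1]/CCC(=O)OC`, is the methyl ester of the same chain, drawn with a trans double bond between C1 and C8 and with no stereocentre. The second, `CS[C:7](=[O:9])[SH:5]`, has C7 as a carbonyl carbon: O9 is its oxygen, S5 is a thiol sulfur bearing the former H8, and the methylthio group stands beside them.

Which bonds are new and which are gone? H8-S5 forms. H8-C8 breaks, and C1-O9 breaks.

Which bonds stay but change their drawn order? C8-C1 rises to a double bond. O9-C7 rises to a double bond. C7-S5 drops to a single bond.

Everything here is at B3LYP-D3(BJ)/def2-SVP in the gas phase, the geometries and harmonic frequencies too; both reaction energies are taken between the separate, relaxed molecules of the two sides, the reactant side's energy being taken off the product side's; in this class one molecule becomes two; 298.15 K, every species an ideal gas at 1 atm. A correction of -19.2 kcal/mol leads from this step's reaction energy of 18.0 kcal/mol in electronic energy to -1.2 kcal/mol in free energy. -14.7 kcal/mol is the entropy term by itself: splitting one molecule into two trades vibration for translation and rotation; zero-point energy and thermal enthalpy make up the other -4.5 kcal/mol of the correction.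

Over 8,144 computed steps of every class in which one molecule becomes two (up to 24 non-hydrogen atoms), the corrections centre on a median of -15.1 kcal/mol, with four in five between -17.1 kcal/mol and -13.3 kcal/mol; for a step whose class is not counted, that gives: electronic reaction energy less 15.1 kcal/mol, margin 2.0 kcal/mol. That margin comes from the steps counted, most of which lose a small molecule, and does not hold for every class: many steps that split a molecule take off about 18 kcal/mol. The 152 steps counted for this class have their median correction at -18.1 kcal/mol, and four in five of the corrections lie between -19.3 kcal/mol and -17.2 kcal/mol; this step lies inside that range. On a further step of the class the estimate of the reaction energy in free energy is its electronic reaction energy less 18.1 kcal/mol, give or take 1.2 kcal/mol (how far that range reaches from its median); the two margins come from how far the corrections scatter; the error of the level itself is in neither.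

Worked on this step, the rule by the count of molecules gives 2.9 kcal/mol; computed: -1.2 kcal/mol; 4.1 kcal/mol apart, outside the count's margin of 2.0 kcal/mol. By the class's median, 18.0 kcal/mol less 18.1 kcal/mol, the estimate for this step is -0.1 kcal/mol: a gap of 1.1 kcal/mol to the computed -1.2 kcal/mol, inside the class's margin of 1.2 kcal/mol; the nearer estimate is the class's.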